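`[H]/[N:7]=[CH:3]\N.O=[CH:5][NH2:4]`

Which bonds have to be made and broken between C3, N4, C5 and N7 in `[H]/[N:7]=[CH:3]\N.O=[CH:5][NH2:4]>>N[CH:3]([NH:7][CH:5]=O)[NH2:4]`? Sorted by what happens to the bonds, this step stands with steps that start from two molecules, from a public data set, recomputed at one level, in which likewise two carbon-nitrogen bonds form, a carbon-nitrogen bond breaks and a carbon-nitrogen double bond becomes a single bond. Of a structure only the changing bonds, and which of them have an atom in common, decide on membership; 10 non-hydrogen atoms is the largest member's size.

What are the two molecules that meet? The left-hand molecule is formamidine. Its carbon, C3, carries one hydrogen and an unlabelled amino group, and it is double-bonded to N7, which carries one hydrogen of its own. The right-hand molecule is formamide. Its carbon, C5, carries one hydrogen and a doubly bonded oxygen, and it is singly bonded to N4, an amino nitrogen with two hydrogens.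

What happens to each bond? C3-N4 forms. N7-C5 forms. N4-C5 breaks. C3-N7 drops to a single bond.

How do the reacting atoms stand at the saddle point? There, C3, N4, C5 and N7 form a ring of four atoms.

What is new in the product? The two molecules have become one open chain. C3 now bears three nitrogens and a hydrogen. N7 now bears C3, a hydrogen and the formyl carbon C5, whose oxygen and hydrogen complete a formyl group. N4 now bears C3 and its two hydrogens.

B3LYP-D3(BJ)/def2-SVP, gas phase, for energies, geometries and harmonic frequencies alike; in this class two molecules meet at the saddle point, and both barriers count from the separated molecules. The zero-point energy is the vibrational energy left at absolute zero; the saddle point's share less the starting point's is added to the electronic barrier.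

This step's barrier: 40.9 kcal/mol in electronic energy, 42.9 kcal/mol with zero-point energy; the correction is +2.0 kcal/mol. 102 of this class's steps give a median correction of +1.2 kcal/mol; their middle four fifths span +0.1 kcal/mol to +1.9 kcal/mol; the step told here lies over that range.

With only the electronic barrier of a further step in hand: add 1.2 kcal/mol, keep 1.1 kcal/mol as margin; at least four of five counted steps lay inside. The rule's answer for this step is 42.1 kcal/mol, the calculated barrier 42.9 kcal/mol; they part by 0.8 kcal/mol: inside the margin; the margin is the greater distance from the median to an end of the range, so a step past the end nearer the median may still fall inside it.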